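`[CH3:6][OH:8].C/[CH:1]=[N:9]/c1ccc(F)cc1`

Two bonds have to be made, H6-C1 and H8-N9, and two have to be broken, H6-C6 and O8-H8, in this reaction: `[CH3:6][OH:8].C/[CH:1]=[N:9]/c1ccc(F)cc1>>[CH2:6]=[O:8].C[CH2:1][NH:9]c1ccc(F)cc1`. The step drawn here, read from left to right, is an uncatalysed transfer of two hydrogens from an alcohol to an imine.

The alcohol is methanol, `[CH3:6][OH:8]`. Its carbon, C6, bears three hydrogens, H6 among them, and its oxygen, O8, bears H8. The imine is `C/[CH:1]=[N:9]/c1ccc(F)cc1`, with its double bond between C1 and N9. C1 bears a methyl group and one hydrogen. N9 bears a six-membered benzene ring with a fluorine para to the nitrogen, and the methyl group and this ring are drawn trans across the double bond. No species as drawn carries a formal charge.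

The two hydrogens come from two different atoms of methanol and end on two different atoms of the imine. H6 leaves C6 and is taken up by C1, through the new bond H6-C1. H8 leaves O8 and is taken up by N9, through the new bond H8-N9. With these changes C6-O8 rises to a double bond and C1-N9 drops to a single bond. No new bond joins a carbon, nitrogen or oxygen of one molecule to a heavy atom of the other: only hydrogens pass between them. The methyl group, the ring and its fluorine take part in no bond change.

New on the right are formaldehyde, `[CH2:6]=[O:8]`, with two hydrogens left on C6, and the secondary amine `C[CH2:1][NH:9]c1ccc(F)cc1`, in which C1 now belongs to an ethyl group on N9 and N9 bears the former H8.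

Barriers from the separated molecules, in electronic energy, in the gas phase, on geometries optimised at B3LYP-D3(BJ)/def2-SVP. From B3LYP-D3(BJ)/def2-SVP to B3LYP-D3(BJ)/def2-TZVP this step's barrier goes from 18.5 kcal/mol to 24.6 kcal/mol: by +6.1 kcal/mol. For that change the class's median is +5.8 kcal/mol over 76 steps computed alike; eight of ten lie between +5.0 kcal/mol and +6.8 kcal/mol; this step lies inside that span. For a next step of this class computed alike: add the class's median to the barrier at B3LYP-D3(BJ)/def2-SVP and allow for 1.0 kcal/mol: in eight of ten or more of these steps the sum lay that near the barrier at B3LYP-D3(BJ)/def2-TZVP. For this step too the sum came within the allowance: 24.3 kcal/mol, 0.3 kcal/mol from its barrier at B3LYP-D3(BJ)/def2-TZVP; taken as it is, the barrier at B3LYP-D3(BJ)/def2-SVP misses that at B3LYP-D3(BJ)/def2-TZVP by 6.1 kcal/mol; this step is itself among the 76 steps counted.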